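Start with what you can read off the drawing: which groups sit on the atoms that react. Here is the step: `c1ccc([C:2]#[N+:1][S-:5])cc1.COC[CH:3]=[CH2:6]>>COC[C@H:3]1[C:2](c2ccccc2)=[N:1][S:5][CH2:6]1`. Look at the left-hand molecule. C2 carries a phenyl ring and is joined by a triple bond to N1. N1 bears the formal positive charge, and S5, bonded to N1, bears the formal negative charge. What sits on the partner? C3 carries a methoxymethyl group and one hydrogen, and C6 is the methylene end of the double bond.

Which bonds change? C2-C3 forms and S5-C6 forms. C3-C6 drops to a single bond, and C2-N1 is drawn triple on the left and double on the right. The product has a ring of five atoms: C2, C3, C6, S5 and N1. The phenyl ring stays on C2, and the methoxymethyl group stays on C3.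

The step drawn here, read from left to right, is a 1,3-dipolar cycloaddition of a nitrile sulfide to an alkene.

The saddle point and the minima on both sides were optimised at B3LYP-D3(BJ)/def2-SVP. Every other level in this case is a single point on those geometries. What is open? How high is the barrier at the level of the geometry, and what does each other level make of that same saddle point? What reaction energy does each level give?

First, fix the convention. Unless something else is named, barriers are counted from the separated molecules and given in electronic energy, in the gas phase, at B3LYP-D3(BJ)/def2-SVP.

Begin with the shifts, one basis set after another. What happens with B3LYP-D3(BJ)/6-31G(d)? In electronic energy in the gas phase, the change from B3LYP-D3(BJ)/def2-SVP to B3LYP-D3(BJ)/6-31G(d)//B3LYP-D3(BJ)/def2-SVP moves the barrier, counted from the separated molecules, by 0.7 kcal/mol: the two values count as about the same. And with B3LYP-D3(BJ)/def2-TZVP? In electronic energy in the gas phase, the change from B3LYP-D3(BJ)/def2-SVP to B3LYP-D3(BJ)/def2-TZVP//B3LYP-D3(BJ)/def2-SVP raises the barrier, counted from the separated molecules, by 3.0 kcal/mol.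

Now the names of the levels change. Take M06-2X/6-311+G(d,p): in electronic energy in the gas phase, the change from B3LYP-D3(BJ)/def2-SVP to M06-2X/6-311+G(d,p)//B3LYP-D3(BJ)/def2-SVP raises the barrier, counted from the separated molecules, by 4.7 kcal/mol. What about M06-2X/def2-TZVP? In electronic energy in the gas phase, the change from B3LYP-D3(BJ)/def2-SVP to M06-2X/def2-TZVP//B3LYP-D3(BJ)/def2-SVP raises the barrier, counted from the separated molecules, by 6.2 kcal/mol. One level remains, ωB97X-D/def2-TZVP. In electronic energy in the gas phase, the change from B3LYP-D3(BJ)/def2-SVP to ωB97X-D/def2-TZVP//B3LYP-D3(BJ)/def2-SVP raises the barrier, counted from the separated molecules, by 6.5 kcal/mol.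

You have the shifts, so now turn to the barriers themselves. How high is each one? Starting from the level of the geometry and keeping the same order, the barrier in electronic energy above the separated molecules in the gas phase, always with the saddle point and the minima on both sides as optimised at B3LYP-D3(BJ)/def2-SVP, comes to 4.4 kcal/mol at B3LYP-D3(BJ)/def2-SVP, 3.7 kcal/mol at B3LYP-D3(BJ)/6-31G(d), 7.4 kcal/mol at B3LYP-D3(BJ)/def2-TZVP, 9.1 kcal/mol at M06-2X/6-311+G(d,p), 10.6 kcal/mol at M06-2X/def2-TZVP and 10.9 kcal/mol at ωB97X-D/def2-TZVP.

Now look at the other end of the path. What separates the product from the two starting molecules? The level of the geometry gives a -45.8 kcal/mol reaction energy at B3LYP-D3(BJ)/def2-SVP in the gas phase, in electronic energy, between the separate, relaxed molecules of the two sides. Beside it stands a -47.1 kcal/mol reaction energy at B3LYP-D3(BJ)/6-31G(d)//B3LYP-D3(BJ)/def2-SVP in the gas phase, in electronic energy, between the separate, relaxed molecules of the two sides. Next in the same order comes a -42.2 kcal/mol reaction energy at B3LYP-D3(BJ)/def2-TZVP//B3LYP-D3(BJ)/def2-SVP in the gas phase, in electronic energy, between the separate, relaxed molecules of the two sides. Then you have a -49.3 kcal/mol reaction energy at M06-2X/6-311+G(d,p)//B3LYP-D3(BJ)/def2-SVP in the gas phase, in electronic energy, between the separate, relaxed molecules of the two sides. After that stands a -47.4 kcal/mol reaction energy at M06-2X/def2-TZVP//B3LYP-D3(BJ)/def2-SVP in the gas phase, in electronic energy, between the separate, relaxed molecules of the two sides. The sequence closes with a -50.2 kcal/mol reaction energy at ωB97X-D/def2-TZVP//B3LYP-D3(BJ)/def2-SVP in the gas phase, in electronic energy, between the separate, relaxed molecules of the two sides.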